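What is the barrier of this ring-splitting step, when one saddle point seems to carry several numbers?

Let us begin with the drawing and take it slowly: `C[C:1]1(C)[CH2:5][C:7](=O)[N:3]1c1ccco1>>C[C:1](C)=[CH2:5].O=[C:7]=[N:3]c1ccco1`. C1 carries two methyl groups and is bonded to N3 and to C5. C5 is a methylene carbon, and its other neighbour is C7. C7 is a carbonyl carbon and is also bonded to N3. N3 carries a furan ring, attached through the ring carbon next to the ring oxygen. The ring of the reactant, as drawn, holds four atoms.

Now compare the two sides. C5-C7 breaks and C1-N3 breaks. C5-C1 rises to a double bond and N3-C7 rises to a double bond. The carbonyl oxygen stays on C7, the furan ring stays on N3, and both methyl groups stay on C1. The step drawn here, read from left to right, is a [2+2] cycloreversion of a beta-lactam to an alkene and an isocyanate.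

That leaves some open questions. How high does the saddle point stand above the reactant? Does that height stay the same when the geometries are kept and only the method for the energy changes? And what becomes of it when a continuum solvent surrounds the molecule? A barrier is a number only once its setting is named.

Here is the setting for the main figure. Unless the sentence names something else, read every energy as electronic energy at ωB97M-V/def2-TZVP on geometries from B3LYP-D3(BJ)/def2-SVP in the gas phase and every barrier as measured from the reactant at its lowest located minimum. The calculation finds a barrier of 50.6 kcal/mol in electronic energy above the reactant at its lowest located minimum at ωB97M-V/def2-TZVP//B3LYP-D3(BJ)/def2-SVP in the gas phase for this step.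

Now keep every structure in place and change only the way the energy is evaluated. With the saddle point and the minima on both sides kept as optimised at B3LYP-D3(BJ)/def2-SVP, the barrier in electronic energy above the reactant at its lowest located minimum in the gas phase comes to 44.1 kcal/mol at B3LYP-D3(BJ)/def2-SVP, 50.9 kcal/mol at M06-2X/6-31G(d), 48.8 kcal/mol at M06-2X/def2-TZVP, 49.4 kcal/mol at PBE0-D3(BJ)/def2-SVP and 50.6 kcal/mol at ωB97M-V/def2-TZVP.

Next, take three of these as shifts from the level that produced the geometries. For the first comparison, in electronic energy in the gas phase, the change from B3LYP-D3(BJ)/def2-SVP to M06-2X/6-31G(d)//B3LYP-D3(BJ)/def2-SVP raises the barrier, counted from the reactant at its lowest located minimum, by 6.8 kcal/mol. Staying with that functional and moving to the other basis set, in electronic energy in the gas phase, the change from B3LYP-D3(BJ)/def2-SVP to M06-2X/def2-TZVP//B3LYP-D3(BJ)/def2-SVP raises the barrier, counted from the reactant at its lowest located minimum, by 4.7 kcal/mol. For the third comparison, in electronic energy in the gas phase, the change from B3LYP-D3(BJ)/def2-SVP to PBE0-D3(BJ)/def2-SVP//B3LYP-D3(BJ)/def2-SVP raises the barrier, counted from the reactant at its lowest located minimum, by 5.3 kcal/mol.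

Last comes the medium around the molecule. Here two solvents each appear in two continuum models. For the polar-named pair's opening case, the barrier, counted from the reactant at its lowest located minimum, falls by 4.6 kcal/mol on the way from the gas phase into a conductor-like polarizable continuum model of acetonitrile, at B3LYP-D3(BJ)/def2-SVP, in electronic energy. In the second model of that same solvent, the barrier, counted from the reactant at its lowest located minimum, falls by 4.3 kcal/mol on the way from the gas phase into the SMD (solvation model based on density) continuum model of acetonitrile, at B3LYP-D3(BJ)/def2-SVP, in electronic energy. Turning to the other solvent, the barrier, counted from the reactant at its lowest located minimum, falls by 2.3 kcal/mol on the way from the gas phase into a conductor-like polarizable continuum model of toluene, at B3LYP-D3(BJ)/def2-SVP, in electronic energy. In the second model of that solvent, the barrier, counted from the reactant at its lowest located minimum, falls by 1.5 kcal/mol on the way from the gas phase into the SMD (solvation model based on density) continuum model of toluene, at B3LYP-D3(BJ)/def2-SVP, in electronic energy.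

Where does the step lead? The step closes with a 13.2 kcal/mol reaction energy in electronic energy between the minima at the two ends of the path at B3LYP-D3(BJ)/def2-SVP in the gas phase. The path ends with a 15.2 kcal/mol reaction energy in electronic energy between the minima at the two ends of the path at ωB97M-V/def2-TZVP//B3LYP-D3(BJ)/def2-SVP in the gas phase.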